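`COC[C:6]#[N+:2][N-:4][C:3](C)=[C:9](C)[CH3:8]`

You start from two bonds, H8-C6 and H8-C8, one to make and one to break, and the labelled reaction shows where they lie: `COC[C:6]#[N+:2][N-:4][C:3](C)=[C:9](C)[CH3:8]>>COC/[CH:6]=[N:2]/[N:4]=[C:3](/C)[C:9](C)=[CH2:8]`. The step drawn here, read from left to right, is a [1,6] shift of hydrogen from a methyl group, cis to the dipole on the far carbon of the vinyl group, to the nitrile carbon of an N-vinyl nitrile imine, giving an azine. This shift is one of two rival steps of this nitrile imine, and this calculation does not show it to beat the other, ring closure to a 4H-pyrazole.

What do you see on the left? The reactant is the nitrile imine, with a formal plus on N2 and a formal minus on N4. C6 is triply bonded to N2 and carries a methoxymethyl group and no hydrogen. N4 is bonded to C3, which bears a methyl group and a double bond to C9. C9 carries two methyl groups, and C8 is the carbon of one of them, with H8 among its three hydrogens. And on the right? The product is the azine, and it has no formal charges. H8-C6 is the new bond, and H8-C8 is lost. C6 now bears the former H8 beside the methoxymethyl group, and N2-C6 is a double bond as drawn. What happens beyond N4? C3-N4 rises to a double bond, C9-C3 drops to a single bond, and C8-C9 rises to a double bond. C8 is now a methylene end on C9, with two hydrogens.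

All energies are electronic energies in the gas phase; each reaction energy is taken between the reactant and the product, each at its lowest located minimum; one set of geometries, optimised at B3LYP-D3(BJ)/def2-SVP, serves both levels. This step's reaction energy is -21.4 kcal/mol at M06-2X/def2-TZVP and -24.4 kcal/mol at ωB97M-V/def2-TZVP; the shift is -3.0 kcal/mol. Among the 99 steps counted for this class, the median shift is -3.7 kcal/mol and eight of ten fall between -5.1 kcal/mol and -2.9 kcal/mol; this step is among those counted and lies inside that span. As to a further step of the class, the estimate of the reaction energy at ωB97M-V/def2-TZVP is the value at M06-2X/def2-TZVP less 3.7 kcal/mol; 1.4 kcal/mol is the margin, as far as that span reaches from the median; such a margin covers the move from one level to the other and says nothing of the error left at the second. On this step: -21.4 kcal/mol less 3.7 kcal/mol gives -25.1 kcal/mol, where ωB97M-V/def2-TZVP gives -24.4 kcal/mol, a gap of 0.7 kcal/mol, inside the margin; if the 3.7 kcal/mol is left out, the gap comes to 3.0 kcal/mol.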